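Which molecules stand on the two sides of the step `N#C[C:6]1=[C:10](C#N)[C@@:9]2(c3ccccc3Cl)[CH:8]=[CH:7][C@@H:3]1[CH2:4][CH2:2]2>>N#C[c:6]1[c:10](C#N)[c:9](-c2ccccc2Cl)[cH:8][cH:7][cH:3]1.[CH2:4]=[CH2:2]`, and which bonds between its labelled atoms are gone or new on the product side?

The two bonds that break start from C9 and from C3. C9 carries an ortho-chlorophenyl group and no hydrogen, while C3 carries one hydrogen. The neighbour C10 of C9 and the neighbour C6 of C3 each bear a cyano group. The other ends of the two breaking bonds, C2 and C4, are methylene carbons.

As drawn, from left to right, this step is a retro-Diels-Alder loss of an alkene from a bicyclooctadiene to an arene.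

The reactant, `N#C[C:6]1=[C:10](C#N)[C@@:9]2(c3ccccc3Cl)[CH:8]=[CH:7][C@@H:3]1[CH2:4][CH2:2]2`, is a bicyclic diene with eight ring carbons: C9 and C3 are its bridgeheads, and three bridges of two carbons each join them. One bridge is C10 and C6, joined by a double bond; the second is C8 and C7, also joined by a double bond; the third is C2 and C4, joined by a single bond. The product side holds two separate molecules. One is `N#Cc1cccc(-c2ccccc2Cl)c1C#N`, whose benzene ring is built from the two bridgeheads and the four carbons of the two unsaturated bridges. The other is ethene, `[CH2:4]=[CH2:2]`, made of C4 and C2.

C9-C2 breaks, and C3-C4 breaks. No new bond joins atoms that are unbonded in the reactant. C4-C2 rises to a double bond. C9-C10, C9-C8, C6-C3 and C3-C7 gain double-bond character as bonds of the benzene ring. C10-C6 and C7-C8, each drawn double in the reactant, are bonds of that same ring on the product side.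

The energies are electronic, in the gas phase; by reaction energy is meant the difference between the separate, relaxed molecules of the two sides; both levels are run on one set of geometries, from B3LYP-D3(BJ)/def2-SVP.

At B3LYP-D3(BJ)/def2-SVP this step's reaction energy is 0.6 kcal/mol; at B3LYP-D3(BJ)/def2-TZVP it is -6.3 kcal/mol: the reaction energy shifts by -6.9 kcal/mol; the reaction energy's sign turns between the two levels.

Over 149 counted steps of this class, the median shift is -6.1 kcal/mol and eight of ten fall between -6.6 kcal/mol and -5.8 kcal/mol; among those counted, this step lies under that span.

For a further step of this class, the reaction energy at B3LYP-D3(BJ)/def2-TZVP is estimated as the one at B3LYP-D3(BJ)/def2-SVP less 6.1 kcal/mol; 0.5 kcal/mol is the margin, as far as that span reaches from the median; that margin is on the change of level alone.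

Worked on this step, 0.6 kcal/mol less 6.1 kcal/mol makes -5.5 kcal/mol, against -6.3 kcal/mol at B3LYP-D3(BJ)/def2-TZVP; the two values lie 0.8 kcal/mol apart, outside the margin. On the same geometries the more reliable ωB97M-V/def2-TZVP gives this step a reaction energy of +3.8 kcal/mol. In electronic energy the step is therefore uphill, not downhill.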